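A: How high is the barrier when this fluorinated ether closes up on itself, and how far does that figure shift from one calculation to another?

B: Let us read the drawing of the step: `F/[CH:5]=[CH:6]/COC/[CH:1]=[CH:9]/[CH:7]=[CH2:4]>>F[C@@H:5]1[CH2:4][CH:7]=[CH:9][C@@H:1]2COC[C@H:6]21`. One open chain carries everything on the left. C5 bears the fluorine and one hydrogen, and a double bond joins it to C6. C6 bears one hydrogen and a methylene group, which leads through the ether oxygen to a second methylene group, and that group stands on C1. C1 is joined by a double bond to C9, C9 by a single bond to C7, and C7 by a double bond to C4, the terminal methylene carbon. So the four carbons C1, C9, C7 and C4 make up a diene, and C5 and C6 make up a fluorinated alkene linked to it by the ether bridge. No formal charge appears anywhere in the drawing.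

Now read the right side. C4 is bonded to C5 there, and C1 is bonded to C6, so this is a ring closure of the Diels-Alder kind within one molecule. C4-C5 forms and C1-C6 forms in the same step. C7-C9 rises to a double bond. C4-C7 drops to a single bond, C9-C1 drops to a single bond, and C5-C6 drops to a single bond. The drawn product contains a six-membered carbocycle fused to a five-membered ring that contains the ether oxygen. The fluorine stays on C5, which now has the methylene carbon C4 on one side and the ring-fusion carbon C6 on the other. Three carbons of the product are drawn as stereocentres: C5, C1 and C6. The ether oxygen and its two methylene groups take part in none of these bond changes. The transition state of this step has the trans shape.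

Each number in a solvent rests on single points at the gas-phase geometries, in electronic energy at B3LYP-D3(BJ)/def2-SVP, and is set against the gas phase; the barrier is counted from the minimum at the reactant end of the path; up to 0.5 kcal/mol counts as about the same. This ring closure has a barrier of 23.6 kcal/mol in the gas phase. In the conductor-like model acetonitrile lowers the barrier by 0.6 kcal/mol and toluene lowers it by 0.3 kcal/mol: the second counts as about the same as in the gas phase. In SMD acetonitrile lowers the barrier by 1.3 kcal/mol and toluene lowers it by 0.6 kcal/mol. The two continuum models part most for acetonitrile: SMD gives a barrier 0.7 kcal/mol lower than the conductor-like model. Charges are IAO charges. The labelled atoms are the six carbons C1, C4, C5, C6, C7 and C9: C4-C5 and C1-C6 form, C7-C9 rises to a double bond, C4-C7 drops to a single bond, C9-C1 drops to a single bond, and C5-C6 drops to a single bond. The labelled atoms bear about as much charge, whatever its sign, at the transition state as at the reactant end of the path. Take 100 steps computed alike whose labelled atoms bear about as much charge, signs aside, at the transition state: acetonitrile in the conductor-like model lowers the barrier in 48 of them, leaves it about the same in 35 and raises it in 17; this step is among the 48 with the lower barrier; in SMD acetonitrile lowers this step's barrier.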